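`COC(=O)[N-:3][N+:8](C)=[CH2:7].O=C[CH:4]=[CH2:1]`

Both reactions use the same partner, `[CH2:7]=[N+:8](C)[N-:3]C(=O)OC`, with an ester group on N3, a methyl group on N8 and a bare methylene end at C7. It meets an alkene with a bare end at C1 and a substituted carbon at C4: `[CH2:1]=[CH:4]C=O` carries a formyl group on C4, and `[CH2:1]=[CH:4]C` carries a methyl group there. Two bonds form, C7-C4 and N3-C1, and they close the ring of `COC(=O)[N:3]1[CH2:1][C@H:4](C=O)[CH2:7][N:8]1C` or `COC(=O)[N:3]1[CH2:1][C@H:4](C)[CH2:7][N:8]1C`. The one change sits directly on C4, an atom that gains a bond; C1 carries only hydrogens in both members.

The forecaster reasoned that electrons would flow from the shared partner into the empty orbital of the alkene. It reasoned that a formyl group would pull electron density out of the double bond and lower that orbital. A methyl group should do the opposite and leave its alkene sluggish. The forecaster expected the formyl member to have the lower barrier, and it guessed a figure for the gap.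

Unless something else is named, an energy here is an electronic energy at ωB97M-V/def2-TZVP on geometries from B3LYP-D3(BJ)/def2-SVP in the gas phase, and a barrier is counted from the separated molecules. The blind forecast that the formyl member would have the lower barrier holds: the barrier in electronic energy above the separated molecules at ωB97M-V/def2-TZVP//B3LYP-D3(BJ)/def2-SVP in the gas phase for the methyl member, 8.6 kcal/mol, is higher than that for the formyl member, -1.7 kcal/mol. As for the size of that gap, the blind forecast of 8.0 kcal/mol for the gap by which the formyl member would lie below the other, both barriers taken in electronic energy above the separated molecules at ωB97M-V/def2-TZVP//B3LYP-D3(BJ)/def2-SVP in the gas phase, came out 2.3 kcal/mol too small. Between the two members, the barrier in electronic energy above the separated molecules at ωB97M-V/def2-TZVP//B3LYP-D3(BJ)/def2-SVP in the gas phase of the formyl member lies 10.3 kcal/mol below that of the methyl member.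

The group stands on C4. The bond to look at now is C7-C4, the new bond at that very atom. C7-C4 at the transition state of the methyl member, 2.26 Å, is shorter than that bond at the transition state of the formyl member, 2.55 Å. Bond orders are Wiberg bond orders in the IAO basis, at B3LYP-D3(BJ)/def2-SVP. Read that way, the share of its change in bond order that C7-C4 has made at the transition state of the methyl member, 34%, is larger than that at the transition state of the formyl member, 16%.

The other new bond is N3-C1, at the end of the alkene that carries no group. N3-C1 at the transition state of the methyl member, 2.26 Å, is longer than that bond at the transition state of the formyl member, 2.05 Å. In bond order, the share of its change in bond order that N3-C1 has made at the transition state of the methyl member, 29%, and that at the transition state of the formyl member, 33%, are about the same.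

Where do these two structures stand on the path from the separated molecules to the ring? The transition state is early in both members.

The step ends at the ring, with C7-C4 and N3-C1 as single bonds in both products. The reaction energy in electronic energy between the separate, relaxed molecules of the two sides at ωB97M-V/def2-TZVP//B3LYP-D3(BJ)/def2-SVP in the gas phase for the methyl member, -51.6 kcal/mol, is lower than that for the formyl member, -49.5 kcal/mol. Back to the barriers for a moment: the barrier in electronic energy above the separated molecules at B3LYP-D3(BJ)/def2-SVP in the gas phase for the formyl member, -7.7 kcal/mol, is lower than that for the methyl member, 3.0 kcal/mol.

Does the C7-C4 distance at the transition state go along with the barrier here?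

In this pair the lower barrier in electronic energy above the separated molecules at ωB97M-V/def2-TZVP//B3LYP-D3(BJ)/def2-SVP in the gas phase goes with the longer C7-C4 distance at the transition state.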